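`c1ccc([N-:8][N+:6]#[CH:1])cc1.c1csc([CH:4]=[O:5])c1`

The bonds at stake, by their atom labels, are C1-O5, N8-C4, C1-N6 and O5-C4, all in this reaction: `c1ccc([N-:8][N+:6]#[CH:1])cc1.c1csc([CH:4]=[O:5])c1>>c1ccc([N:8]2[N:6]=[CH:1][O:5][C@H:4]2c2cccs2)cc1`. The step drawn here, read from left to right, is a 1,3-dipolar cycloaddition of a nitrile imine to a carbonyl group.

Start with the nitrile imine, `[CH:1]#[N+:6][N-:8]c1ccccc1`. Its reacting part is a chain of three atoms: C1, N6 and N8. C1 carries one hydrogen and is joined to N6 by a triple bond. N6 stands in the middle of the chain, has the formal positive charge, and is bonded to C1 and N8 alone. N8 has the formal negative charge and carries a phenyl ring.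

The partner is `[O:5]=[CH:4]c1cccs1`, an aldehyde. Its thiophene ring, five-membered with one sulfur, bears the formyl group at the ring carbon next to sulfur. C4 is the formyl carbon: it has one hydrogen, the thienyl ring and a double bond to O5, and O5 bears nothing else.

The two ends of the chain each take one atom of the carbonyl group: C1 bonds to O5 and N8 bonds to C4. C1-O5 and N8-C4 are the two new bonds. O5-C4 drops to a single bond. C1-N6, drawn triple in the nitrile imine, is drawn double in the product.

The product, `[CH:1]1=[N:6][N:8](c2ccccc2)[C@H:4](c2cccs2)[O:5]1`, has a new five-membered ring made of C1, O5, C4, N8 and N6, and as drawn it carries no formal charges. C1 keeps its hydrogen and now bears O5. N8 keeps the phenyl ring and now bears C4. C4 is a stereocentre, with its hydrogen, the thienyl ring, O5 and N8.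

Barriers from the separated molecules, in electronic energy, in the gas phase, on geometries optimised at B3LYP-D3(BJ)/def2-SVP. Between B3LYP-D3(BJ)/def2-SVP and ωB97M-V/def2-TZVP this step's barrier moves by +4.0 kcal/mol: from 2.0 kcal/mol to 6.0 kcal/mol. Over 35 steps of the class, computed alike, that change has a median of +2.4 kcal/mol; its middle eight tenths run from +1.5 kcal/mol to +4.5 kcal/mol: this step lies inside that span. In eight of ten or more of these steps the class's median, added to the barrier at B3LYP-D3(BJ)/def2-SVP, gave the barrier at ωB97M-V/def2-TZVP to within 2.1 kcal/mol: on a next step of the class computed alike allow for that much. On this step itself 2.0 kcal/mol with the median added gives 4.4 kcal/mol, 1.6 kcal/mol from the 6.0 kcal/mol at ωB97M-V/def2-TZVP: within that allowance; taken as it is, the barrier at B3LYP-D3(BJ)/def2-SVP misses that at ωB97M-V/def2-TZVP by 4.0 kcal/mol; this step is itself among the 35 steps counted.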